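The question is how high the barrier of the step `C[CH:1]=[N+:7]=[N-:4].CS[C:3](C)=[CH2:2]>>CS[C@:3]1(C)[N:4]=[N:7][C@H:1](C)[CH2:2]1` stands and what its transition state looks like.

The forecaster thought that the substitution pattern would make the two new bonds unequal at the transition state. As drawn, from left to right, this step is a 1,3-dipolar cycloaddition of a diazo compound to an alkene. Partner A is `C[CH:1]=[N+:7]=[N-:4]`, which bears C1, N4 and N7, and partner B is `[CH2:2]=[C:3](C)SC`, which bears C2 and C3.

The structures can be read as follows. In partner A, C1 carries a methyl group and a hydrogen and is bonded to N7, the central nitrogen, which is bonded to N4, the terminal nitrogen. N7 bears the formal positive charge and N4 the formal negative one. In partner B, C2 is the unsubstituted methylene end of the double bond, and C3 carries a methyl group and a methylthio group. The bonds C1-C2 and N4-C3 form, and they close a ring of five atoms. The drawn double bonds C1-N7 and C2-C3 each drop to a single bond. In the product, N4 and N7 are joined by a double bond.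

The forecaster reasoned that C1 was the nucleophilic end of the dipole and would reach for the open terminal carbon C2. It reasoned that the two groups on C3 would hold back the approach of N4. The forecaster argued that the lone pairs of sulfur would stabilise any positive or radical character on C3. The forecaster expected C1-C2 to be fairly advanced at the transition state, and it expected N4-C3 to be still quite long. The forecaster judged that an alkene bearing sulfur would be electron-rich and that its orbital match with the dipole would be imperfect. It expected the substituted carbon C3 to add to the barrier. It thought that the reactivity of the dipole would work against these costs. The forecaster inferred an early transition state, since it expected both new bonds to be long and the reaction to be strongly exothermic.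

Now to the calculation: the level is ωB97M-V/def2-TZVP//B3LYP-D3(BJ)/def2-SVP in the gas phase, the energies are given in electronic energy and a barrier is counted from the complex of the two partners, unless something else is named. The saddle point that connects the two minima has a single imaginary frequency of 464i cm-1. Along the path the bonds change in one stage. The whole step carries a reaction energy of -37.8 kcal/mol between the minima at the two ends of the path, in electronic energy at ωB97M-V/def2-TZVP//B3LYP-D3(BJ)/def2-SVP in the gas phase.

The frontier orbitals of the two partners are the next question. The gap from the HOMO of partner A to the LUMO of partner B at B3LYP-D3(BJ)/def2-SVP, 5.8 eV, is larger than the gap from the HOMO of partner B to the LUMO of partner A at B3LYP-D3(BJ)/def2-SVP, 4.6 eV.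

For the climb itself, the calculation gives a barrier of 18.3 kcal/mol above the complex of the two partners, in electronic energy at ωB97M-V/def2-TZVP//B3LYP-D3(BJ)/def2-SVP in the gas phase. The blind forecast of 19.0 kcal/mol for the barrier in electronic energy above the complex of the two partners at ωB97M-V/def2-TZVP//B3LYP-D3(BJ)/def2-SVP in the gas phase turned out 0.7 kcal/mol too high, which counts as a hit.

What does this climb pay for? The electronic distortion energy of partner B at B3LYP-D3(BJ)/def2-SVP in the gas phase, 7.1 kcal/mol, is smaller than that of partner A, 17.6 kcal/mol. On the energy balance of the two partners, the 17.6 kcal/mol of electronic energy to distort partner A, the 7.1 kcal/mol of electronic energy to distort partner B and the electronic interaction energy of -15.1 kcal/mol between them add up to the barrier of 9.6 kcal/mol in electronic energy above the separated molecules at B3LYP-D3(BJ)/def2-SVP in the gas phase.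

The geometry of the saddle point comes next, and it has a C1-C2 distance of 2.21 Å at the transition state. The forecast of 2.22 Å for C1-C2 turned out 0.01 Å too long, which counts as a hit. The other forming bond stands at an N4-C3 distance of 2.39 Å. The forecast of 2.70 Å for N4-C3 turned out 0.31 Å too long. The closed ring has a C1-C2 distance of 1.54 Å at the product end of the path and an N4-C3 distance of 1.50 Å. Along the imaginary mode, of the stretching of the two forming bonds in the imaginary mode, C1-C2 makes up 66%.

How far have the bonds come at the saddle point? The bond orders are of Wiberg's kind, in the IAO basis and the charges are IAO charges, at B3LYP-D3(BJ)/def2-SVP. The forming bonds show C1-C2 with a bond order of 0.36 at the transition state and N4-C3 with a bond order of 0.25. The bonds already present in the partners show C1-N7 with a bond order of 1.29, C2-C3 with a bond order of 1.56 and N7-N4 with a bond order of 2.26. C1-C2 has covered 36% of the way to its product bond order, and N4-C3 has covered 26% of the way to its product bond order. The two forming bonds have made 31% of their change in bond order on average. The blind forecast that the transition state would be early holds: the transition state is early.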